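Look at what sits on the reacting atoms in `c1cccc2c1cc(-c1nc3CC[N:2](C)Cc3[nH]1)c(=O)[nH]2.[Br:9][CH2:8]C=C>>C=C[CH2:8][N@+:2]1(C)CCc2nc(-c3cc4ccccc4[nH]c3=O)[nH]c2C1.[Br-:9]`. N2 carries a methyl group and two ring methylene carbons. C8 is a methylene carbon that carries Br9 and a vinyl group. The substrate's amine ring has six atoms and shares an edge with a five-membered ring holding two nitrogens, and that ring carries a bicyclic ring system. Which bonds change? N2-C8 forms and C8-Br9 breaks, so two neutral reactants give an ammonium cation and a bromide anion.

The step is a substitution of halide by a tertiary amine.

What would you expect from these structures alone? The forecaster reasoned that making a cation and an anion from two neutral partners would be costly. It reasoned that bromide should leave readily, and it expected the vinyl group on C8 to help at the saddle point. The forecaster thought that N2 would be a reasonably strong nucleophile. It pictured C8-Br9 clearly stretched at the saddle point, and it pictured N2-C8 clearly longer than in the product.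

Now turn to the calculated structures. You need two reference lengths: C8-Br9 measuring 1.96 Å at the reactant end of the path, and N2-C8 measuring 1.52 Å in the path's last minimum. And at the transition state? The optimised structure has 1.96 Å for N2-C8 and 2.59 Å for C8-Br9 in the transition structure. On the forming bond, the guess of 2.10 Å for N2-C8 came out 0.14 Å too long. The forecast of 2.47 Å for C8-Br9 ended up 0.12 Å too short. How are the three atoms lined up? You find an angle N2-C8-Br9 of 163° at the saddle.

Wiberg bond orders and charges are those of GFN2-xTB. How far has each bond changed? You can read a bond order of 0.37 for N2-C8 in the transition structure, beside a bond order of 0.42 for C8-Br9. Which partner gives electrons? The substrate has given up charge at the transition state, and the allyl bromide has taken up charge at the transition state.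

Now for the energy, and how high the step stands. Barriers count from the complex of the two partners, as gas-phase electronic energy, except where stated. The origin of both energies and geometries is a neural network potential named OrbMol v2. For this step the calculation yields a barrier that comes to 27.6 kcal/mol. The blind forecast of 20.0 kcal/mol for the barrier came out 7.6 kcal/mol too low. One starting conformer underlies the barrier. The potential mimics ωB97M-V with def2-TZVPD.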